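`c1cn[n:1][c:9]([N:8]=[N+:6]=[N-:3])c1>>c1cn[n:1]2[n:3][n:6][n:8][c:9]2c1`

`FC(F)(F)Oc1cc[c:9]([N:8]=[N+:6]=[N-:3])[n:1]n1>>FC(F)(F)Oc1cc[c:9]2[n:8][n:6][n:3][n:1]2n1`

The two reactions drawn here belong to one class: read from left to right, each is an azide-tetrazole ring closure.

The single change between the two structures is one substituent on the ring: the hydrogen member has a hydrogen atom at the carbon where the trifluoromethoxy member has the trifluoromethoxy group, bonded through its oxygen. Each molecule is a pyridazine, a six-membered ring holding two adjacent nitrogen atoms, one of them N1. C9, the ring carbon bonded to N1, bears an azide group through N8; the chain runs N8, N6, N3, with N3 as its terminal atom. In both reactions N1-N3 forms, no bond is drawn as breaking, and C9-N8 gains double-bond character. The ring carbon that carries the changed group is bonded to the second ring nitrogen, which is in turn bonded to N1, and it lies three ring bonds from C9 in either direction. The group therefore stands neither on a reacting atom nor next to one. Each product is a fused bicycle: a new five-membered tetrazole ring of N1, N3, N6, N8 and C9 shares N1 and C9 with the six-membered ring, and the changed carbon keeps its hydrogen atom in the one product and its trifluoromethoxy group in the other.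

A gap is called only where it is larger than 1.0 kcal/mol; the numbers compared are electronic energies at B3LYP-D3(BJ)/def2-SVP; both media use one set of geometries, optimised in the gas phase; the two barriers have the same kind of zero: the reactant at its lowest located minimum.

The hydrogen member's barrier stands at 18.2 kcal/mol and the trifluoromethoxy member's at 19.4 kcal/mol in the gas phase; between the two lies a gap of 1.2 kcal/mol, the hydrogen member being the lower.

In a conductor-like polarizable continuum model of acetonitrile, the hydrogen member has a barrier of 18.3 kcal/mol and the trifluoromethoxy member one of 19.5 kcal/mol; the hydrogen member's is the lower by 1.2 kcal/mol.

The barriers move by +0.1 kcal/mol for the hydrogen member and by +0.1 kcal/mol for the trifluoromethoxy member between the gas phase and the conductor-like model of acetonitrile: taken as the trifluoromethoxy member's barrier less the hydrogen member's, the gap is +1.2 kcal/mol before the change and after, the same to the tenth.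

Across 424 counted pairs of 368 reactions in this class, a gap moves by 0.3 kcal/mol in the median where a barrier moves by 1.0 kcal/mol (sizes alone), and by 0.5 kcal/mol or less in eight pairs of ten; counted over the 82 pairs whose gap is called in the gas phase: the same order in the conductor-like model of acetonitrile in 59, the other order in none, too close to call in 23; the count takes in this pair too.

Where a further pair of the class comes in, the gap in the gas phase stands for the gap in the conductor-like model of acetonitrile, give or take 0.5 kcal/mol in eight cases of ten; a single barrier is another matter: its median move, 1.0 kcal/mol, is at least twice the gap's, 0.3 kcal/mol; none of these numbers says how accurate the continuum model is.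

For this pair the gap's move is 0.0 kcal/mol: within the 0.5 kcal/mol that covers eight cases of ten; the order of the two holds, with the hydrogen member the lower in the gas phase as in the conductor-like model of acetonitrile.

How often such an estimate holds was counted on some computed cases of the class; for further cases it may hold less often.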